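The forecaster thought of the two oxygens on seeing the structures, and it asked whether silicon could pass between them. The reaction as drawn is `C[SiH:3](C)[O:1]/[CH:5]=[CH:4]\[C:8](C1CC1)=[O:7]>>C[SiH:3](C)[O:7]/[C:8](C1CC1)=[CH:4]\[CH:5]=[O:1]`. The step drawn here, read from left to right, is a 1,5-shift of a silyl group between the two oxygens of a silyl enol ether of a 1,3-dicarbonyl compound.

In the reactant, Si3 is bonded to O1, and O1 is attached to C5. C5 is double-bonded to C4, and C4 is joined to C8, the carbon that carries O7 as a carbonyl oxygen and also a cyclopropyl group. Silicon carries two methyl groups and one hydrogen on both sides of the arrow. Across the arrow, the O7-Si3 bond forms and the O1-Si3 bond breaks. C8-C4 rises to a double bond, and so does C5-O1, while O7-C8 and C4-C5 each drop to a single bond. The silyl group ends on O7, and O1 ends as the oxygen of an aldehyde at C5.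

The forecaster reasoned that the cis double bond would hold O1 and O7 on the same side, and it pictured silicon reaching O7 through a cyclic arrangement of O1, C5, C4, C8, O7 and Si3. It thought that silicon would cross the saddle point bound to both oxygens at once, with the carbon framework shifting its double bonds in the same motion. It reasoned that silicon would tolerate such a hypervalent geometry well. The two methyl groups on silicon were expected to be small enough to leave the approach open. The forecaster reasoned that no strong bond would be cleaved without compensation, and it inferred from this what the barrier should be. Both silicon-oxygen distances should be stretched beyond a normal single bond, yet they should stop short of a broken one. The forecaster expected O7-Si3 to be marginally longer than O1-Si3. In the forecaster's view the shift should be close enough to symmetric for a central transition state.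

Turn now to the saddle point between these two structures. The optimised geometry has a single imaginary frequency of 134i cm-1. In that mode, O7-Si3 makes up 50% of the stretching of the two forming and breaking bonds in the imaginary mode, and O1-Si3 makes up 50% of the stretching of the two forming and breaking bonds in the imaginary mode.

The bond to O1 comes next. The path opens with O1-Si3 measuring 1.72 Å at the reactant end of the path and reaches the saddle point with O1-Si3 measuring 1.92 Å at the transition state. The forecast of 2.02 Å for O1-Si3 came out 0.10 Å too long, which counts as a hit.

On the other oxygen, the path finishes with O7-Si3 measuring 1.72 Å at the product end of the path, and the saddle point has O7-Si3 measuring 1.94 Å at the transition state. The forecast of 2.08 Å for O7-Si3 came out 0.14 Å too long, which counts as a hit. O7-Si3 at the transition state, 1.94 Å, and O1-Si3, 1.92 Å, are about the same.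

The height of this passage is the next question. Energies are given in electronic energy at ωB97M-V/def2-TZVP//B3LYP-D3(BJ)/def2-SVP in the gas phase, unless something else is named, and a barrier is counted from the minimum at the reactant end of the path. With the saddle point and the minima on both sides kept as optimised at B3LYP-D3(BJ)/def2-SVP, the barrier in electronic energy above the minimum at the reactant end of the path in the gas phase comes to 7.4 kcal/mol at B3LYP-D3(BJ)/def2-SVP, 7.4 kcal/mol at B3LYP/6-31G(d), 9.5 kcal/mol at M06-2X/6-311+G(d,p), 9.3 kcal/mol at ωB97X-D/6-311+G(d,p) and 7.4 kcal/mol at ωB97M-V/def2-TZVP. The blind forecast of 17.0 kcal/mol for the barrier in electronic energy above the minimum at the reactant end of the path at ωB97M-V/def2-TZVP//B3LYP-D3(BJ)/def2-SVP in the gas phase came out 9.6 kcal/mol too high.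

For the step as a whole, the calculation gives a reaction energy of 1.3 kcal/mol in electronic energy between the minima at the two ends of the path at ωB97M-V/def2-TZVP//B3LYP-D3(BJ)/def2-SVP in the gas phase.

What remains is the character of the saddle point, and that needs a measure of how far each bond has travelled. Here the bond orders are of Wiberg's kind, in the IAO basis and the charges are IAO charges, at B3LYP-D3(BJ)/def2-SVP. The two silicon contacts carry an O7-Si3 bond order of 0.45 at the transition state and an O1-Si3 bond order of 0.46. Along the chain, the saddle point has a C8-C4 bond order of 1.30 and an O7-C8 bond order of 1.40, with a C5-O1 bond order of 1.41 and a C4-C5 bond order of 1.42 at the far end.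

The atoms of the silicon bridge can be followed in the same way. The path begins with O1 with a charge of -0.52 e at the reactant end of the path and arrives at O1 with a charge of -0.46 e at the transition state. The second oxygen starts as O7 with a charge of -0.48 e at the reactant end of the path and appears as O7 with a charge of -0.47 e at the transition state. Silicon starts as Si3 with a charge of 1.15 e at the reactant end of the path and appears as Si3 with a charge of 1.13 e at the transition state.

For the two bonds to silicon, O7-Si3 has made 61% of its change in bond order, and O1-Si3 has made 36% of its change in bond order. The two forming and breaking bonds have made 49% of their change in bond order on average. The blind forecast that the transition state would be central holds: the saddle point is central.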